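How do I read this step from its structures, and what does its barrier come to?

Start with the ring of reacting atoms in `F/[CH:1]=[CH:8]/[CH:6]=[CH2:7].C=CC(=O)[CH:2]=[CH2:3]>>C=CC(=O)[C@@H:2]1[CH2:7][CH:6]=[CH:8][C@@H:1](F)[CH2:3]1`: at the saddle point it holds six atoms, C1, C8, C6, C7, C2 and C3. The step drawn here, read from left to right, is a Diels-Alder reaction.

The diene is `[CH2:7]=[CH:6]/[CH:8]=[CH:1]/F`, a chain of four carbons with a fluorine on its end carbon C1; C7, at the other end, is a methylene end with no substituent. The partner is `C=CC(=O)[CH:2]=[CH2:3]`, divinyl ketone, and one of its two vinyl groups reacts: C2 bears the carbonyl carbon and C3 is a methylene end. Two new carbon-carbon bonds form: C7-C2 joins the unsubstituted end of the diene to the carbon bearing the carbonyl group, and C1-C3 joins the fluorinated end to the methylene end of the vinyl group. C8-C1, C7-C6 and C2-C3 each drop to a single bond, and C6-C8 rises to a double bond. The product, `C=CC(=O)[C@@H:2]1[CH2:7][CH:6]=[CH:8][C@@H:1](F)[CH2:3]1`, is a cyclohexene whose double bond is C6-C8, with the fluorine on C1 and the vinyl ketone group on C2.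

The two barriers are taken from the separated molecules; one level serves throughout, B3LYP-D3(BJ)/def2-SVP in the gas phase, for geometries and harmonic frequencies too; in this class two molecules meet at the saddle point. The zero-point energy is the vibrational energy left at absolute zero; the saddle point's share less the starting point's is added to the electronic barrier. +1.8 kcal/mol: that is the correction of this step, whose barrier is 8.7 kcal/mol in electronic energy and 10.5 kcal/mol with zero-point energy. Counted over 3,922 of the class's steps, the correction has a median of +1.7 kcal/mol; the middle four fifths reach from +1.3 kcal/mol to +2.1 kcal/mol; the step told here lies inside that range. On a further step of the class add 1.7 kcal/mol to the electronic barrier and keep a margin of 0.4 kcal/mol: that held in at least four of five counted steps. For this step the sum is 10.4 kcal/mol, the computed barrier 10.5 kcal/mol: a gap of 0.1 kcal/mol, inside the margin.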